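`COC(=O)[C@H:5]1[CH2:4][C@@H:11]2[CH:8]=[CH:9][C@H:1]1[CH:7]=[CH:3]2>>COC(=O)[CH:5]=[CH2:4].[cH:11]1[cH:8][cH:9][cH:1][cH:7][cH:3]1`

`N#CC[C@@H:5]1[CH2:4][C@H:11]2[CH:8]=[CH:9][C@@H:1]1[CH:7]=[CH:3]2>>N#CC[CH:5]=[CH2:4].[cH:11]1[cH:8][cH:9][cH:1][cH:7][cH:3]1`

The pair shown is made of two reactions of a single class: each time, from left to right as drawn, a retro-Diels-Alder loss of an alkene from a bicyclooctadiene to an arene.

Both reactions have the same carbon frame on the left, and in the methoxycarbonyl member and the cyanomethyl member alike the left-hand side is a single bicyclic molecule. Its bridgehead atoms C1 and C11 are joined by three two-carbon bridges: C5-C4, the double bond C8-C9 and the double bond C7-C3. The right-hand side of each reaction holds two separate molecules, benzene and an alkene with one substituent. C11-C4 and C1-C5 break, and the right-hand side has neither bond. C5-C4 rises to a double bond. The atoms C11, C8, C9, C1, C7 and C3 make up the benzene ring, in which C11-C8, C11-C3, C9-C1 and C1-C7 gain double-bond character, while C8-C9 and C7-C3, drawn double on the left, become ring bonds of the benzene. The one group that is changed stands on C5 on both sides: the methoxycarbonyl group in the methoxycarbonyl member, the cyanomethyl group in the cyanomethyl member. On the left-hand side C5 is an end of the breaking bond C1-C5; on the right-hand side it is the alkene carbon bonded to the methylene end C4.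

A reaction energy is, for both members, the difference between the separate, relaxed molecules of the two sides, left-hand side subtracted from right-hand side; the structures of reactants and products were optimised once, at B3LYP-D3(BJ)/def2-SVP, and both levels use them; neither the kind of energy nor the medium changes: each number is an electronic reaction energy in the gas phase; two reaction energies within 1.0 kcal/mol of each other are too close to call; otherwise the more negative one is named as the lower. At B3LYP/def2-SVP the methoxycarbonyl member shows a reaction energy of -14.9 kcal/mol, the cyanomethyl member one of -12.8 kcal/mol; the difference comes to 2.1 kcal/mol, and the lower value belongs to the methoxycarbonyl member. The reaction energies at B3LYP-D3(BJ)/def2-SVP are -5.9 kcal/mol (the methoxycarbonyl member) and -3.9 kcal/mol (the cyanomethyl member); the difference comes to 2.0 kcal/mol, and the lower value belongs to the methoxycarbonyl member. The difference, the cyanomethyl member's reaction energy less the methoxycarbonyl member's, is itself a reaction energy: that of a formal exchange, the cyanomethyl member's reaction run forwards and the methoxycarbonyl member's run backwards. The shifts from B3LYP/def2-SVP to B3LYP-D3(BJ)/def2-SVP are +9.0 kcal/mol (the methoxycarbonyl member) and +8.9 kcal/mol (the cyanomethyl member); the difference reads +2.1 kcal/mol at B3LYP/def2-SVP and +2.0 kcal/mol at B3LYP-D3(BJ)/def2-SVP and so changes by 0.1 kcal/mol. For 130 counted pairs from 110 reactions of the class, signs aside, the median is 8.3 kcal/mol for a reaction energy's shift and 0.2 kcal/mol for a difference's change, and 1.0 kcal/mol bounds the change in eight pairs out of ten; 65 pairs can be ranked at B3LYP/def2-SVP, and at B3LYP-D3(BJ)/def2-SVP the ranking is unchanged in 61, reversed in none and lost, as too close, in 4; this pair is one of the pairs counted for the class. For one more pair from the class, carry the difference at B3LYP/def2-SVP over unchanged; eight times out of ten the difference at B3LYP-D3(BJ)/def2-SVP lies within 1.0 kcal/mol of that; of the 65 ranked pairs the ranking survives in 61; one reaction energy alone shifts by 8.3 kcal/mol in the median, at least double the 0.2 kcal/mol of a difference; whether either level is right in itself, these counts do not say. In this pair the difference changes by 0.1 kcal/mol, within the rule's 1.0 kcal/mol; the ranking is the same both times: the methoxycarbonyl member lies lower at B3LYP/def2-SVP and at B3LYP-D3(BJ)/def2-SVP.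

How often such an estimate holds was counted on some computed cases of the class; for further cases it may hold less often.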